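Two new bonds have to be made in `F[C:8]F.O=C1CC[CH:1]=[C:3]1Br>>O=C1CC[C@@H:1]2[C:8](F)(F)[C@:3]12Br`: C8-C1 forms, C8-C3 forms, and C1-C3 drops to a single bond. As drawn, from left to right, this step is an addition of a singlet carbene to an alkene (cyclopropanation). On the left stand two molecules. One is difluorocarbene, a neutral carbon, C8, that carries two fluorines and has two bonds in all. The other is a cyclic ketone with a five-membered ring, a cyclopentenone, and its ring double bond runs between C1 and C3. The bromine sits on C3, and the carbonyl carbon is the ring neighbour of C3 on the side away from C1. C1 carries one hydrogen. On the right stands one molecule, and every atom of the two partners is in it. No bond between two atoms is gone on this side. C8 has four bonds here, two to its fluorines and the new ones to C1 and C3. The atoms C1, C3 and C8 make a three-membered ring, and it shares the C1-C3 bond with the five-membered ring, which gives a bicyclic ketone with bromine on one shared carbon and hydrogen on the other. The product as drawn has a set configuration at C1 and at C3, and both reactants are drawn with no stereocentre. The geometries, the harmonic frequencies and the energies all come from one level, B3LYP-D3(BJ)/def2-SVP in the gas phase; the class is one in which two molecules become one; for both reaction energies the reactant side's energy is taken off the product side's: a difference between the separate, relaxed molecules of the two sides; each species counts as an ideal gas at 1 atm, 298.15 K. The electronic reaction energy of this step, -47.8 kcal/mol, becomes -31.0 kcal/mol in free energy: the correction amounts to +16.8 kcal/mol. By itself the entropy term is +13.9 kcal/mol: of two molecules' translation and rotation only one molecule's is left in the product; the rest of the correction, +2.9 kcal/mol, is zero-point energy and thermal enthalpy. Over all 22,021 computed steps in which two molecules become one, whatever their class, none larger than 28 non-hydrogen atoms, the median correction is +18.1 kcal/mol, four in five from +16.1 kcal/mol to +19.7 kcal/mol; so a step of no known class is estimated by its electronic reaction energy plus 18.1 kcal/mol, with 2.0 kcal/mol as the margin. That margin comes from the classes counted, most of them cycloadditions, and does not hold for every class: many steps that join two molecules add only about 15 kcal/mol. +16.7 kcal/mol is the median correction of 134 counted steps of this one class; four in five of them lie from +16.1 kcal/mol to +17.2 kcal/mol; the step told here stands inside that range. With the class known, add 16.7 kcal/mol to a further step's electronic reaction energy to get the one in free energy, with a margin of 0.6 kcal/mol, that range's farthest reach from its median; it is the correction's spread that the margin measures: how accurate the reaction energy is at this level is another matter. For this step the count of molecules alone leads to -29.7 kcal/mol, the calculation to -31.0 kcal/mol: a gap of 1.3 kcal/mol, inside the count's margin of 2.0 kcal/mol. By the class's median, -47.8 kcal/mol plus 16.7 kcal/mol, the estimate for this step is -31.1 kcal/mol: a gap of 0.1 kcal/mol to the computed -31.0 kcal/mol, inside the class's margin of 0.6 kcal/mol; on this step the class's rule is the closer of the two.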